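`CN1[CH2:6][C:9](c2ccc(Cl)cc2)=[C:5](C)[CH2:4]1`

Start with what sits where. C4 and C6 are the two ring methylene carbons, both bonded to the ring nitrogen, which carries a methyl group. H4 is on C4 and H6 is on C6. Next to C6 is C9, which bears the chlorophenyl group; next to C4 is C5, which bears a methyl group. C9 and C5 share the ring double bond.

The step as drawn: `CN1[CH2:6][C:9](c2ccc(Cl)cc2)=[C:5](C)[CH2:4]1>>Cn1[cH:6][c:9](-c2ccc(Cl)cc2)[c:5](C)[cH:4]1.[H][H]`. As drawn, from left to right, this step is a loss of dihydrogen from a five-membered ring (a 1,4-elimination across the ring). So H6-H4 forms, while H6-C6 and C4-H4 break. In the ring, C6-C9 and C5-C4 gain double-bond character and C9-C5 drops to a single bond.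

What should this cost? The forecaster reasoned that two carbon-hydrogen bonds would have to stretch in one transition state and that the two hydrogens would have to come within bonding distance. It reasoned that the stabilisation of the new ring would be only partly developed there, while the two breaking bonds would already be weakened. The ring nitrogen was expected to help a little, and the groups on C9 and C5 were expected to act as spectators. For the overall balance, the forecaster reasoned that two carbon-hydrogen bonds would be traded for one hydrogen-hydrogen bond plus the stabilisation of the new ring. The conjugation of that ring to the chlorophenyl group should add a small bonus. The forecaster concluded that the elimination would be uphill in plain electronic energy.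

On to the height of the climb: what follows is electronic energy at ωB97M-V/def2-TZVP on geometries from B3LYP-D3(BJ)/def2-SVP in the gas phase wherever nothing else is named, with each barrier counted from the reactant at its lowest located minimum. The calculation finds a 48.1 kcal/mol barrier in electronic energy above the reactant at its lowest located minimum at ωB97M-V/def2-TZVP//B3LYP-D3(BJ)/def2-SVP in the gas phase. The blind forecast of 52.0 kcal/mol for the barrier in electronic energy above the reactant at its lowest located minimum at ωB97M-V/def2-TZVP//B3LYP-D3(BJ)/def2-SVP in the gas phase came out 3.9 kcal/mol too high.

Now the ladder of energy kinds. Zero-point energy is the vibrational energy a molecule keeps even at absolute zero. With zero-point energy included, the count comes to a 43.5 kcal/mol barrier in electronic energy with zero-point energy above the reactant at its lowest located minimum at ωB97M-V/def2-TZVP//B3LYP-D3(BJ)/def2-SVP in the gas phase. Enthalpy brings a 43.1 kcal/mol barrier in enthalpy above the reactant at its lowest located minimum at ωB97M-V/def2-TZVP//B3LYP-D3(BJ)/def2-SVP in the gas phase. Free energy brings a 44.0 kcal/mol barrier in free energy (harmonic, 1 atm) above the reactant at its lowest located minimum at ωB97M-V/def2-TZVP//B3LYP-D3(BJ)/def2-SVP in the gas phase. Treating the low modes after Grimme yields a 43.9 kcal/mol barrier in free energy (low modes after Grimme, 1 atm) above the reactant at its lowest located minimum at ωB97M-V/def2-TZVP//B3LYP-D3(BJ)/def2-SVP in the gas phase. The standard state comes next, with a 44.0 kcal/mol barrier in free energy (harmonic, 1 M) above the reactant at its lowest located minimum at ωB97M-V/def2-TZVP//B3LYP-D3(BJ)/def2-SVP in the gas phase and a 43.9 kcal/mol barrier in free energy (low modes after Grimme, 1 M) above the reactant at its lowest located minimum at ωB97M-V/def2-TZVP//B3LYP-D3(BJ)/def2-SVP in the gas phase.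

Where does the count start? Taking the minimum at the reactant end of the path as the zero gives a 48.1 kcal/mol barrier in electronic energy above the minimum at the reactant end of the path at ωB97M-V/def2-TZVP//B3LYP-D3(BJ)/def2-SVP in the gas phase.

Now where the step leads. The path closes with a reaction energy of 4.5 kcal/mol in electronic energy between the minima at the two ends of the path at B3LYP-D3(BJ)/def2-SVP in the gas phase. The same path also shows a reaction energy of 6.3 kcal/mol in electronic energy between the minima at the two ends of the path at ωB97M-V/def2-TZVP//B3LYP-D3(BJ)/def2-SVP in the gas phase. Full separation brings a reaction energy of 7.9 kcal/mol in electronic energy between the separate, relaxed molecules of the two sides at ωB97M-V/def2-TZVP//B3LYP-D3(BJ)/def2-SVP in the gas phase. The blind forecast of 8.0 kcal/mol for the reaction energy in electronic energy between the separate, relaxed molecules of the two sides at ωB97M-V/def2-TZVP//B3LYP-D3(BJ)/def2-SVP in the gas phase came out 0.1 kcal/mol too high, which counts as a hit.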